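`CCOC(=O)/[CH:7]=[CH:5]/[O:1][CH2:9][C:4]#[CH:8]>>CCOC(=O)[C@H:7]([CH:8]=[C:4]=[CH2:9])[CH:5]=[O:1]`

`COC(OC)/[CH:7]=[CH:5]/[O:1][CH2:9][C:4]#[CH:8]>>COC(OC)[C@@H:7]([CH:8]=[C:4]=[CH2:9])[CH:5]=[O:1]`

The two reactions drawn here belong to one class: read from left to right, each is a propargyl Claisen-type [3,3]-sigmatropic rearrangement to an allene.

Single change between the two structures: the group on C7. In the ethoxycarbonyl member, C7 carries the ester group; in the dimethoxymethyl member, it carries a carbon with two methoxy groups and one hydrogen. The rest of the drawing is common to both. Each reactant is an ether: O1 joins the alkene carbon C5 to the methylene carbon C9. C7 is the other alkene carbon. C9 carries the alkyne, with C4 attached to it and C8 at the terminal end.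

Bond changes, same for both: C7-C8 forms and O1-C9 breaks. C5-O1 rises to a double bond, C7-C5 drops to a single bond, C9-C4 rises to a double bond, and C4-C8 drops to a double bond. O1, C5, C7, C8, C4 and C9 make up the ring of six reacting atoms. Note for later: the changed group sits directly on an atom that gains a bond, C7.

Products: each is an aldehyde, with C5 as the carbonyl carbon and O1 as its oxygen. C7 ends up holding four different groups: the aldehyde group, the changed group, a hydrogen, and an allene chain running C8, C4, C9, with C9 as a methylene end.

Either member's barrier starts from the reactant at its lowest located minimum; each structure is optimised at B3LYP-D3(BJ)/def2-SVP, and the harmonic frequencies are computed on it at the same level; all barriers here come from one level, B3LYP-D3(BJ)/def2-SVP, in the gas phase; two barriers that lie 1.0 kcal/mol or less apart count as too close to call; a free energy here means 298.15 K and an ideal gas at 1 atm for every molecule.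

The barriers in electronic energy are 30.2 kcal/mol for the ethoxycarbonyl member and 25.5 kcal/mol for the dimethoxymethyl member: the dimethoxymethyl member has the lower one, by 4.7 kcal/mol.

For the ethoxycarbonyl member the barrier in free energy is 28.4 kcal/mol, for the dimethoxymethyl member it is 24.9 kcal/mol: the two lie 3.5 kcal/mol apart, and the dimethoxymethyl member has the lower barrier.

From electronic energy to free energy the ethoxycarbonyl member's barrier moves by -1.8 kcal/mol and the dimethoxymethyl member's by -0.6 kcal/mol; the gap, the dimethoxymethyl member's barrier less the ethoxycarbonyl member's, goes from -4.7 kcal/mol to -3.5 kcal/mol: a move of 1.2 kcal/mol.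

With 79 pairs of 54 reactions of this class counted, a single barrier moves by a median of 1.0 kcal/mol, the gap of a pair by a median of 0.5 kcal/mol, signs left aside; eight of ten gaps keep within 1.0 kcal/mol; among the 64 pairs with a called gap in electronic energy the order is the same in free energy for 62, the other way round for none and too close to call for 2; this pair is among those counted.

If a further pair of this class is in question, the gap in free energy is usually found within 1.0 kcal/mol of the gap in electronic energy; a barrier by itself moves by 1.0 kcal/mol in the median, at least twice as far as a gap (0.5 kcal/mol); none of these numbers says how accurate the harmonic treatment is.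

This pair's gap moves by 1.2 kcal/mol, beyond the 1.0 kcal/mol that eight of ten keep; the pair's order holds: the dimethoxymethyl member has the lower barrier in electronic energy and in free energy.

How often such an estimate holds was counted on some computed cases of the class; for further cases it may hold less often.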